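`C[Si](C)(C)C[N+:5]([CH-:4][C:8](C)=[CH2:1])=[CH2:3]>>C[Si](C)(C)C[N:5]1[CH:4]=[C:8](C)[CH2:1][CH2:3]1`

`C[C:8](=[CH2:1])[CH-:4][N+:5](c1ccc(C#N)cc1)=[CH2:3]>>C[C:8]1=[CH:4][N:5](c2ccc(C#N)cc2)[CH2:3][CH2:1]1`

One class holds both reactions shown: taken from left to right as drawn, either one is a 1,5-electrocyclisation of a C-vinyl azomethine ylide.

The single change between the two structures is the group on N5: a (trimethylsilyl)methyl group in the (trimethylsilyl)methyl member, a 4-cyanophenyl group in the 4-cyanophenyl member. The left-hand side of each reaction holds an open chain of five atoms, C1, C8, C4, N5 and C3, with a positive formal charge on N5 and a negative one on C4. C1 and C3, the two ends of this chain, are methylene carbons; C1 is doubly bonded to C8, and C3 to N5. The right-hand side of each reaction is a neutral molecule with a ring of five atoms. The bond changes are the same in both members. The C3-C1 bond forms and closes the ring. N5-C3 drops to a single bond, C8-C1 drops to a single bond, and C4-C8 rises to a double bond. On both sides the changed group is bonded to N5, an atom whose bonds change. In the (trimethylsilyl)methyl member a methylene carbon links N5 to silicon, two bonds from N5. In the 4-cyanophenyl member a benzene ring carbon is bonded to N5, and the cyano carbon stands five bonds from N5, at the opposite end of the ring.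

Which member has the lower, that is the more negative, reaction energy is said only for differences above 1.0 kcal/mol; reactants and products keep the structures optimised at B3LYP-D3(BJ)/def2-SVP, where their harmonic frequencies are computed as well; either member's reaction energy is a difference between the reactant and the product, each at its lowest located minimum: right-hand side less left-hand side; the four reaction energies are computed at B3LYP-D3(BJ)/def2-SVP for the gas phase; in the free energies the temperature is 298.15 K and each molecule is an ideal gas at 1 atm. The (trimethylsilyl)methyl member's reaction energy in electronic energy amounts to -35.3 kcal/mol, the 4-cyanophenyl member's to -49.7 kcal/mol; the two differ by 14.4 kcal/mol, with the 4-cyanophenyl member the lower. The reaction energies in free energy are -33.4 kcal/mol (the (trimethylsilyl)methyl member) and -46.9 kcal/mol (the 4-cyanophenyl member); the 4-cyanophenyl member's reaction energy is the lower of the two, by 13.5 kcal/mol. Subtracting the (trimethylsilyl)methyl member's reaction energy from the 4-cyanophenyl member's gives the energy of a formal exchange: the 4-cyanophenyl member's reaction forwards, the (trimethylsilyl)methyl member's backwards. The (trimethylsilyl)methyl member's reaction energy shifts by +1.9 kcal/mol between electronic energy and free energy; the 4-cyanophenyl member's shifts by +2.8 kcal/mol; that takes the difference from -14.4 kcal/mol to -13.5 kcal/mol: a change of 0.9 kcal/mol. In this class, where 122 pairs of 78 reactions are counted, this change of the kind of energy shifts a reaction energy by 2.7 kcal/mol and the difference within a pair by 0.3 kcal/mol, median sizes; in eight pairs out of ten the difference changes by at most 0.9 kcal/mol; a lower member is named in electronic energy in 107 pairs; in free energy that member stays lower in 100, gives way in none, and the call is too close in 7; that count includes this pair. For a pair of the class that was not counted, take the difference in free energy to be its value in electronic energy: within 0.9 kcal/mol of that value eight times out of ten; of the 107 ranked pairs the ranking survives in 100; the 0.3 kcal/mol of a difference compares with 2.7 kcal/mol for a reaction energy on its own: at least double; whether the harmonic treatment is right in itself, these counts do not say. This pair: a change of 0.9 kcal/mol in the difference, within the 0.9 kcal/mol that covers eight pairs in ten; the ranking is the same both times: the 4-cyanophenyl member lies lower in electronic energy and in free energy.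

How often such an estimate holds was counted on some computed cases of the class; for further cases it may hold less often.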